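`CC[C@:5](CC(=O)C(F)(F)F)([CH2:6]C)[S@@:3](C)=[O:9]`

The molecule `CC[C:5](CC)([CH2:4]C(=O)C(F)(F)F)[S@@:3](C)=[O:9]` carries its sulfur S3 on the tertiary carbon C5. S3 also bears a methyl group and the oxygen O9. C5 bears two ethyl groups and the methylene C4, and C4 is joined to the carbonyl carbon of a trifluoromethyl ketone.

Which bonds change? Every path gives the small molecule `C[S:3][OH:9]`: O9 takes up a hydrogen, C5-S3 breaks and S3-O9 drops to a single bond. Path 3 reaches into the methylene C4, as drawn in `CC[C:5](CC)([CH2:4]C(=O)C(F)(F)F)[S@@:3](C)=[O:9]>>CC[C:5](CC)=[CH:4]C(=O)C(F)(F)F.C[S:3][OH:9]`. Here H4-O9 forms, H4-C4 breaks and C4-C5 rises to a double bond. In `CCC(=CC(=O)C(F)(F)F)CC` that double bond stands next to the carbonyl group.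

Path 2 and path 1 reach into C6, the methylene of an ethyl group, as drawn in `CC[C@:5](CC(=O)C(F)(F)F)([CH2:6]C)[S@:3](C)=[O:9]>>CC/[C:5](CC(=O)C(F)(F)F)=[CH:6]\C.C[S:3][OH:9]` and `CC[C@:5](CC(=O)C(F)(F)F)([CH2:6]C)[S@@:3](C)=[O:9]>>CC/[C:5](CC(=O)C(F)(F)F)=[CH:6]/C.C[S:3][OH:9]`. The sulfoxides drawn for these paths are mirror images, and either enantiomer can take either path. On both, H6-O9 forms, H6-C6 breaks and C6-C5 rises to a double bond. What tells them apart is the drawn alkene. In `C/[CH:6]=[C:5](\CC)CC(=O)C(F)(F)F` the methyl group on C6 stands cis to the remaining ethyl group, and in `C/C=C(/CC)CC(=O)C(F)(F)F` it stands cis to the ketone-bearing methylene.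

What could be foreseen from these drawings? The forecaster reasoned that the ketone and its trifluoromethyl group should polarise the bond between C4 and H4. It reasoned that negative charge developing on C4 would be stabilised by that ketone. It also reasoned that conjugation of the emerging double bond with the carbonyl would lower the product side. On the ethyl side, the forecaster judged that the ketone-bearing methylene was the more awkward substituent. The forecaster thought that a methyl group alongside that arm would burden the transition state of path 1. The forecaster expected that the barriers would rise in the order path 3, path 2 and path 1.

The level is ωB97M-V/def2-TZVP//B3LYP-D3(BJ)/def2-SVP in the gas phase, the energies are given in electronic energy and a barrier is counted from the reactant at its lowest located minimum, unless something else is named. As to the sequence of the three barriers, the blind forecast that the barriers would rise in the order path 3, path 2 and path 1 does not hold: in rising order of the barrier in electronic energy above the reactant at its lowest located minimum at ωB97M-V/def2-TZVP//B3LYP-D3(BJ)/def2-SVP in the gas phase: path 3, 23.8 kcal/mol; path 1, 34.4 kcal/mol; path 2, 35.8 kcal/mol.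

How far has each transition state come? By bond order is meant the Wiberg bond order in the IAO basis, at B3LYP-D3(BJ)/def2-SVP. The transition state is central in all three paths.

Take the transfer of H4 from C4 to O9. H4-O9 has made 53% of its change in bond order at the transition state of path 3, and H4-C4 has made 55% of its change in bond order. H4-C4 and H4-O9 are about equally far along at the transition state of path 3. Over all the drawn changes, the three forming and breaking bonds have made 46% of their change in bond order on average at the transition state of path 3.

Path 2 carries H6 from C6 to O9: H6-O9 has made 45% of its change in bond order at the transition state of path 2, and H6-C6 has made 48% of its change in bond order. H6-C6 and H6-O9 are about equally far along at the transition state of path 2. Path 1 also carries H6 from C6 to O9: H6-O9 has made 49% of its change in bond order at the transition state of path 1, and H6-C6 has made 48% of its change in bond order. At the transition state of path 1, H6-O9 and H6-C6 are about equally far along.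

What do the barriers say about the fork? Path 3 is favoured over path 1, of the paths computed. Set side by side, the barrier in electronic energy above the reactant at its lowest located minimum at ωB97M-V/def2-TZVP//B3LYP-D3(BJ)/def2-SVP in the gas phase of path 3 lies 10.6 kcal/mol below that of path 1. For the other ethyl path, the barrier in electronic energy above the reactant at its lowest located minimum at ωB97M-V/def2-TZVP//B3LYP-D3(BJ)/def2-SVP in the gas phase of path 2 lies 12.0 kcal/mol above that of path 3.

Where do the transition states differ? The bond to sulfur is the one to ask about. In rising order of the share of its change in bond order that C5-S3 has made at the transition state: path 3, 31%; path 1, 54%, and path 2, 56%, about the same. At the transition state of path 3, H4-O9 is further along than C5-S3, and H4-C4 is further along than C5-S3 at the transition state of path 3. On the ethyl side, C5-S3 and H6-O9 are about equally far along at the transition state of path 1.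

How evenly do the three bonds move? In rising order of the synchronicity at the transition state: path 3, 0.84; path 2, 0.93, and path 1, 0.96, about the same.

One question remains: where do the products stand against the reactant? In rising order of the reaction energy in electronic energy between the separate, relaxed molecules of the two sides at ωB97M-V/def2-TZVP//B3LYP-D3(BJ)/def2-SVP in the gas phase: path 3, 13.3 kcal/mol; path 1, 16.8 kcal/mol, and path 2, 16.9 kcal/mol, about the same.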